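At the reactant end of the path, before any bond has started to change, two separate molecules are present: `O=C[C:7]([CH:6]=[C:9]=[O:3])=[O:4]` and `FC(F)(F)[CH:8]=[O:1]`. The step as drawn runs `O=C[C:7]([CH:6]=[C:9]=[O:3])=[O:4].FC(F)(F)[CH:8]=[O:1]>>O=C[C:7]1=[CH:6][C:9](=[O:3])[O:1][C@H:8](C(F)(F)F)[O:4]1`. As drawn, from left to right, this step is a [4+2] cycloaddition of an alpha-oxoketene with a carbonyl compound to a 1,3-dioxin-4-one.

What does the ketene hold at its reacting atoms? Its chain runs O4, C7, C6, C9, O3. O4 is a carbonyl oxygen, double-bonded to C7. C7 also bears a formyl group, and its third neighbour is C6. C6 carries one hydrogen and is double-bonded to C9. C9 is the middle carbon of the ketene unit, with C6 on one side and O3 on the other, and it bears no hydrogen and no further group.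

And the other molecule? It is an aldehyde. C8 carries one hydrogen and the trifluoromethyl group and is double-bonded to O1, which bears nothing else.

Which bonds form, and which break? Two bonds form: O4-C8 and C9-O1. Each joins an oxygen of one molecule to a carbon of the other: the ketene's O4 goes to the aldehyde carbon C8, and the aldehyde oxygen O1 goes to the ketene carbon C9. No bond is drawn as breaking.

What becomes of the drawn double bonds? O4-C7 drops to a single bond. C8-O1 drops to a single bond. C6-C9 drops to a single bond. C7-C6 rises to a double bond. C9 shows a double bond to O3 in both drawings.

What does the product look like? The product `O=C[C:7]1=[CH:6][C:9](=[O:3])[O:1][C@H:8](C(F)(F)F)[O:4]1` holds one six-membered ring. Going round it, the atoms are C7, C6, C9, O1, C8 and O4. C8 is now a stereocentre, bonded to O1, O4, its hydrogen and the trifluoromethyl group. C9 is bonded to C6, O1 and O3.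

Which groups stand at the new bonds? O4-C8 forms at a carbon bearing the trifluoromethyl group, and at an oxygen whose neighbour C7 bears the formyl group. C9-O1 forms at a carbon that bears no group beyond O3 and C6.

How far have the two new bonds come when the path crosses its saddle point, and where does that place this step among its like?

Energies are electronic, at B3LYP-D3(BJ)/def2-SVP in the gas phase, counted from the complex of the two partners; how far a bond has come means the share made of its change in Wiberg bond order between the path's two ends. 5.3 kcal/mol up to the saddle point, -24.5 kcal/mol from end to end of the path. The saddle point in numbers: O4-C8 2.05 Å (bond order 0.25) and C9-O1 2.09 Å (bond order 0.20). The 179 steps of its class, computed alike, have a median of 23% for how far the two forming bonds have come at the saddle point, and eight of ten lie between 17% and 31%; here it is 22% on the mean: this step lies inside that span. Up to a reaction energy of -23.6 kcal/mol, their median, these steps make up the more downhill half, with saddle points at a median of 21%; the other half at 26%: in this class the bonds have come less far at the saddle points of the more downhill steps; this step is of the more downhill half. Its class beside two others computed alike, in the order of their median reaction energies; each gives that median and the median of how far the bonds have come at the saddle points: 40 steps of the kind an addition of a singlet carbene to an alkene (cyclopropanation): -47.4 kcal/mol, 34%; this step's own class, 179 steps: -23.6 kcal/mol, 23%; 184 steps of the kind a [1,5]-sigmatropic shift of an acyl group around a cyclopentadiene ring: -2.7 kcal/mol, 49%. A next step of this step's class has 8 points to allow for around the class's median: eight of ten or more of its steps keep within that; less far the more downhill that next step is.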